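What could the forecaster see, and what was hidden from it? Every number of the calculation was hidden: each energy, each length, each bond order. What it had was the drawn reaction, `C[C:2](C)=[C:1](C)C.[H]/[N:7]=[C:4](\C)O>>C[C:2]1(C)[C:1](C)(C)[NH:7][C:4]1(C)O`, and the list of bonds that change. Partner A is `C[C:2](C)=[C:1](C)C`, which bears C1 and C2, and partner B is `[H]/[N:7]=[C:4](\C)O`, which bears C4 and N7.

The drawing can be read by anyone. In partner A, C1 and C2 share a double bond and each carries two methyl groups. In partner B, C4 and N7 share a double bond; C4 also carries a methyl group and a hydroxyl group, and N7 carries a hydrogen. The product is drawn with a four-membered ring of C1, C2, C4 and N7. C4-C2 and N7-C1 are the new bonds, and C1-C2 and C4-N7 each drop to a single bond.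

What can be inferred from that drawing alone? The forecaster judged this union of two double bonds to be disfavoured by orbital symmetry. It reasoned that the alkene with its four methyl groups should be the nucleophile and that C4 should be the electrophilic site. The forecaster expected C4-C2 to be well on its way at the transition state and N7-C1 to trail at a clearly greater distance, since the nitrogen lone pair should engage only once positive charge had built up on C1. The forecaster thought the hydroxyl group on C4 would lessen the electrophilicity of that carbon and push the barrier up. It reasoned that the disfavoured topology and the tight approach of the two partners should push the barrier up as well. The forecaster assumed the reaction would be close to thermoneutral, so the transition state should sit central on the path.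

Each of those claims needs a number to test it. The first thing to establish is what kind of path links the two ends. Along the path the bonds change in one stage, and the saddle point has a single imaginary frequency of 1135i cm-1.

How high is the climb? Barriers are counted from the separated molecules; unless something else is named they are given in electronic energy, in the gas phase, at ωB97M-V/def2-TZVP//B3LYP-D3(BJ)/def2-SVP. On the geometries optimised at B3LYP-D3(BJ)/def2-SVP, the saddle point's and those of the minima on both sides, the barrier in electronic energy above the separated molecules in the gas phase comes to 60.6 kcal/mol at B3LYP-D3(BJ)/def2-SVP, 65.7 kcal/mol at M06-2X/def2-TZVP and 64.6 kcal/mol at ωB97M-V/def2-TZVP. The blind forecast of 48.0 kcal/mol for the barrier in electronic energy above the separated molecules at ωB97M-V/def2-TZVP//B3LYP-D3(BJ)/def2-SVP in the gas phase was 16.6 kcal/mol too low.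

A single height leaves its parts unknown, so what does each partner pay to take up its shape at the saddle point? The electronic distortion energy of partner B at B3LYP-D3(BJ)/def2-SVP in the gas phase, 21.9 kcal/mol, is larger than that of partner A, 15.7 kcal/mol. The contact between them enters as an electronic interaction energy of 23.1 kcal/mol between the two distorted partners at the transition state at B3LYP-D3(BJ)/def2-SVP in the gas phase.

Next come the distances, which need checking one bond at a time. The optimised saddle point has C4-C2 at 2.11 Å at the transition state. The forecast of 2.05 Å for C4-C2 was 0.06 Å too short, which counts as a hit. The second new bond stands with N7-C1 at 2.10 Å. The forecast of 2.45 Å for N7-C1 was 0.35 Å too long. For scale, the ring in its finished form has C4-C2 at 1.58 Å at the product end of the path and N7-C1 at 1.48 Å.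

What is moving in the motion across the saddle? Of the stretching of the two forming bonds in the imaginary mode, C4-C2 makes up 57%.

A distance tells where two atoms sit, and the amount of bonding between them calls for a measure of its own. The bond orders are of Wiberg's kind, in the IAO basis and the charges are IAO charges, at B3LYP-D3(BJ)/def2-SVP. The two new contacts carry C4-C2 with a bond order of 0.36 at the transition state and N7-C1 with a bond order of 0.29. The two old double bonds stand at C1-C2 with a bond order of 1.17 and C4-N7 with a bond order of 1.19. How evenly is the bonding shared out between the new contacts? The calculation assigns a synchronicity of 0.87 at the transition state.

Which frontier orbitals face each other across the two partners, and does charge cross between them? The gap from the HOMO of partner B to the LUMO of partner A at B3LYP-D3(BJ)/def2-SVP, 8.1 eV, is larger than the gap from the HOMO of partner A to the LUMO of partner B at B3LYP-D3(BJ)/def2-SVP, 6.8 eV. At the saddle point, partner A has given up 0.12 e of charge at the transition state, and partner B has taken up 0.12 e of charge at the transition state.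

One question remains: where on the path does the saddle point stand? C4-C2 has covered 39% of the way to its product bond order at the transition state, and N7-C1 has covered 30% of the way to its product bond order. On average the two forming bonds stand at 35% of their change in bond order. The blind forecast that the transition state would be central does not hold: this is an early transition state.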